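Start with what the drawings allow. Both reactants, `CCC(=O)[C@@H]1CC(OC)=N1` and `COC1=N[C@H](C2OCCO2)C1`, are four-membered rings with one nitrogen, and both carry a methoxy group on the ring carbon double-bonded to that nitrogen. The rings differ in one place only: the carbon bonded to nitrogen by a single bond bears a propanoyl group in the first and a dioxolanyl group in the second. Written out with labels, the two openings are `CCC(=O)[C@@H:8]1[CH2:1][C:3](OC)=[N:5]1>>CCC(=O)/[CH:8]=[N:5]/[C:3](OC)=[CH2:1]` and `CO[C:3]1=[N:5][C@H:8](C2OCCO2)[CH2:1]1>>CO[C:3](/[N:5]=[CH:8]/C1OCCO1)=[CH2:1]`. In each, C1-C8 breaks, C1-C3 rises to a double bond, N5-C8 rises to a double bond and C3-N5 drops to a single bond. The varied group stands on C8, an atom that loses a bond, and it stays on that atom in the product.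

What could a group in that position do to the barrier? The forecaster reasoned that the propanoyl carbonyl could take up density from the stretching bond through its empty pi orbital. The forecaster argued that the dioxolanyl group would offer no such acceptor orbital and would withdraw density only inductively. The forecaster concluded that the propanoyl member should have the lower barrier, and it guessed a definite figure for the gap.

What follows is electronic energy at ωB97M-V/def2-TZVP on geometries from B3LYP-D3(BJ)/def2-SVP in the gas phase wherever nothing else is named, with each barrier counted from the reactant at its lowest located minimum. The blind forecast that the propanoyl member would have the lower barrier holds: the barrier in electronic energy above the reactant at its lowest located minimum at ωB97M-V/def2-TZVP//B3LYP-D3(BJ)/def2-SVP in the gas phase for the propanoyl member, 39.4 kcal/mol, is lower than that for the 1,3-dioxolan-2-yl member, 41.4 kcal/mol. On the size of the gap, the blind forecast of 3.0 kcal/mol for the gap by which the propanoyl member would lie below the other, both barriers taken in electronic energy above the reactant at its lowest located minimum at ωB97M-V/def2-TZVP//B3LYP-D3(BJ)/def2-SVP in the gas phase, came out 1.0 kcal/mol too large, which counts as a hit. As a single difference between the two members, the barrier in electronic energy above the reactant at its lowest located minimum at ωB97M-V/def2-TZVP//B3LYP-D3(BJ)/def2-SVP in the gas phase of the propanoyl member lies 2.0 kcal/mol below that of the 1,3-dioxolan-2-yl member.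

A difference in barrier says nothing yet about the transition states themselves, and a sceptic wants to see them before going further. What has to be known there is what sits on the atoms of the breaking bond. The varied group stands on C8. The charge on that atom is the next thing to ask about. Charges are IAO charges and bond orders are Wiberg bond orders in the IAO basis, at B3LYP-D3(BJ)/def2-SVP. The charge on C8 at the transition state of the propanoyl member, 0.00 e, is more negative than that at the transition state of the 1,3-dioxolan-2-yl member, 0.04 e. The other end of the breaking bond is C1: what charge does it carry in each member? The charge on C1 at the transition state of the propanoyl member, -0.35 e, is more positive than that at the transition state of the 1,3-dioxolan-2-yl member, -0.39 e.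

Charges leave open where each transition state stands between reactant and product, which has to be settled separately. The transition state is central in both members. Where does each step end? The reaction energy in electronic energy between the separate, relaxed molecules of the two sides at ωB97M-V/def2-TZVP//B3LYP-D3(BJ)/def2-SVP in the gas phase for the propanoyl member, 4.8 kcal/mol, is lower than that for the 1,3-dioxolan-2-yl member, 9.1 kcal/mol. One check remains on the barriers themselves. The barrier in electronic energy above the reactant at its lowest located minimum at B3LYP-D3(BJ)/def2-SVP in the gas phase for the propanoyl member, 34.1 kcal/mol, is lower than that for the 1,3-dioxolan-2-yl member, 38.1 kcal/mol.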